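`CO[C:5](=[CH2:2])[CH2:4][O:7][S@:1](=O)c1ccccc1`

Student: In this rearrangement, what happens to the bonds on the way from the reactant to the sulfone, and how high is the climb?

Tutor: Start with the ring of five reacting atoms, S1, O7, C4, C5 and C2, in this reaction: `CO[C:5](=[CH2:2])[CH2:4][O:7][S@:1](=O)c1ccccc1>>CO[C:5]([CH2:2][S:1](=O)(c1ccccc1)=[O:7])=[CH2:4]`. The step drawn here, read from left to right, is a [2,3] rearrangement of an allyl sulfinate to an allyl sulfone. In the reactant, C4 carries O7, O7 is joined to S1, and C5, which bears the methoxy group, is double-bonded to the methylene end C2. S1 also holds the phenyl group and a second oxygen. On the product side, S1 carries both oxygens, the phenyl group and C2, and the double bond joins C5 to C4. Reading the two sides against each other, C2-S1 forms and C4-O7 breaks. C5-C4 rises to a double bond, C2-C5 drops to a single bond, and O7-S1 rises to a double bond. O7 stays on S1 in both drawings, so the sulfur group stays in one piece and changes its point of attachment, from C4 to C2. The methoxy group stays on C5.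

To follow the path, we need two conventions. The level is B3LYP-D3(BJ)/def2-SVP in the gas phase, the energies are given in electronic energy and a barrier is counted from the minimum at the reactant end of the path, unless something else is named. Bond orders are Wiberg bond orders in the IAO basis.

Watch C4-O7 and C2-S1 along the path: at 3% of the stretch of the path in which the bonds change, the electronic energy at B3LYP-D3(BJ)/def2-SVP in the gas phase is 20.0 kcal/mol above the minimum at the reactant end of the path, with C2-S1 at 2.76 Å (bond order 0.03), C4-O7 at 1.57 Å (0.85).

Where does the transition state lie? The transition state is reached at 32% of the stretch of the path in which the bonds change.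

How high is the climb to it? The calculation finds a 35.9 kcal/mol barrier above the minimum at the reactant end of the path, in electronic energy at B3LYP-D3(BJ)/def2-SVP in the gas phase. A second level of theory gives a 37.7 kcal/mol barrier above the minimum at the reactant end of the path, in electronic energy at ωB97M-V/def2-TZVP//B3LYP-D3(BJ)/def2-SVP in the gas phase.

Which of the two bonds has come further at the transition state? At the transition state, C2-S1 is less advanced than C4-O7.

Do C4-O7 and C2-S1 change together or one after the other? Along the path C4-O7 changes before C2-S1. Along the path the bonds change in one stage.

At which point of the path has each of them made half of its change? C4-O7 has made half of its change by 26% of the stretch of the path in which the bonds change, and C2-S1 has made half of its change by 56% of that stretch.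

Return to C2-S1 and C4-O7: at 50% of the stretch of the path in which the bonds change, the electronic energy at B3LYP-D3(BJ)/def2-SVP in the gas phase is 32.3 kcal/mol above the minimum at the reactant end of the path, with C2-S1 at 2.47 Å (bond order 0.33), C4-O7 at 2.31 Å (0.16).

The point at 50% of that stretch is not the path's end: its energy stands 34.1 kcal/mol above the minimum at the product end of the path. The step as a whole comes with a -1.8 kcal/mol reaction energy between the minima at the two ends of the path, in electronic energy at B3LYP-D3(BJ)/def2-SVP in the gas phase. The def2-SVP basis is too small for the bonds of oxidised sulfur. This step's reaction energy is better taken from ωB97M-V/def2-TZVP, which on the same geometries gives -16.6 kcal/mol.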